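Start with the two drawings, `[H]/N=C(\C)[N:2](C)[O:8][CH2:4]C` and `[H]/N=C(\N)[N:2](C)[O:8][CH2:4]C`. In both, N2 carries a methyl group, the oxygen O8 and a carbon that bears an imine nitrogen. O8 in turn carries an ethyl group, attached through its methylene carbon C4. The reaction moves that ethyl group from O8 to N2: C4-N2 forms and C4-O8 breaks. N2 ends with a formal positive charge and O8 with a formal negative one, as drawn in `[H]/N=C(\C)[N+](C)([O-])CC` and `[H]/N=C(\N)[N+](C)([O-])CC`.

The group on N2 is what varies. Its carbon bears a methyl group in the 1-iminoethyl member and an amino group in the carbamimidoyl member. The change therefore sits one atom away from N2, an atom that gains a bond.

The forecaster reasoned that the lone pair of N2 would push into C4. It thought that this lone pair would be partly tied up in the neighbouring carbon-nitrogen double bond. The second nitrogen of the carbamimidoyl member should compete for that conjugation better than a methyl group, leaving the lone pair of N2 freer to attack. The forecaster also thought that the amino group would keep stabilising the imine after the shift, and it reasoned that less stabilisation would be lost on the way to the transition state. The 1-iminoethyl member would lack this compensation. The forecaster concluded that the carbamimidoyl member would have the lower barrier, and it judged that the gap would be moderate.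

Energies are given in electronic energy at ωB97M-V/def2-TZVP//B3LYP-D3(BJ)/def2-SVP in the gas phase, unless something else is named, and a barrier is counted from the minimum at the reactant end of the path. The blind forecast that the carbamimidoyl member would have the lower barrier holds: the barrier in electronic energy above the minimum at the reactant end of the path at ωB97M-V/def2-TZVP//B3LYP-D3(BJ)/def2-SVP in the gas phase for the carbamimidoyl member, 69.0 kcal/mol, is lower than that for the 1-iminoethyl member, 74.7 kcal/mol. As for the margin, the blind forecast of 3.0 kcal/mol for the gap by which the carbamimidoyl member would lie below the other, both barriers taken in electronic energy above the minimum at the reactant end of the path at ωB97M-V/def2-TZVP//B3LYP-D3(BJ)/def2-SVP in the gas phase, came out 2.7 kcal/mol too small. Set side by side, the barrier in electronic energy above the minimum at the reactant end of the path at ωB97M-V/def2-TZVP//B3LYP-D3(BJ)/def2-SVP in the gas phase of the 1-iminoethyl member lies 5.7 kcal/mol above that of the carbamimidoyl member.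

Now the two transition states. The group that was changed stands next to N2. The bond to ask about is C4-N2, and then C4-O8. By bond order is meant the Wiberg bond order in the IAO basis, at B3LYP-D3(BJ)/def2-SVP. The two members are about the same in the C4-N2 distance, the C4-O8 distance, the mean share of their change in bond order that the two forming and breaking bonds have made and the synchronicity, all at the transition state. Along the path, the transition state is central in both members.

Next comes the end of the step, where each member reaches its charged product. The reaction energy in electronic energy between the minima at the two ends of the path at ωB97M-V/def2-TZVP//B3LYP-D3(BJ)/def2-SVP in the gas phase for the 1-iminoethyl member, 19.6 kcal/mol, is higher than that for the carbamimidoyl member, 11.3 kcal/mol.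

For a second reading of the barriers, the calculation has a barrier for the 1-iminoethyl member of 75.1 kcal/mol in electronic energy above the minimum at the reactant end of the path at B3LYP-D3(BJ)/def2-SVP in the gas phase. Its partner in that reading is a barrier for the carbamimidoyl member of 68.9 kcal/mol in electronic energy above the minimum at the reactant end of the path at B3LYP-D3(BJ)/def2-SVP in the gas phase.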